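Both reactions start from the aldehyde `C/[CH:2]=[CH:4]/C=O`, which carries a formyl group on C4 and a methyl group on C2. Its partner is `[CH2-:5][N+:3]#[C:8]C` in one reaction and `[CH:8]#[N+:3][CH2-:5]` in the other, a chain of C8, N3 and C5 with a methylene end at C5. C8 bears a methyl group in the methyl member and a hydrogen in the hydrogen member. That is the one change, and it sits on an atom that gains a bond: C8-C4 forms, C5-C2 forms in the same step, C4-C2 drops to a single bond, and C8-N3 drops to a double bond.

What should a methyl group on C8 do? The forecaster reasoned that the group would push electron density into the partner and help its approach to the aldehyde. The forecaster argued that the same group would steady the free partner and spend part of the driving force before the reaction began. The methyl group should also stand in the way where C8 must reach C4. The forecaster judged that this hindrance would outweigh the electronic gain. The forecaster concluded that the methyl member would have the higher barrier and the hydrogen member the lower one. The forecaster guessed a figure for the gap as well.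

Barriers are counted from the separated molecules; unless something else is named they are given in electronic energy, in the gas phase, at ωB97M-V/def2-TZVP//B3LYP-D3(BJ)/def2-SVP. On the direction of the effect, the blind forecast that the hydrogen member would have the lower barrier does not hold: the barrier in electronic energy above the separated molecules at ωB97M-V/def2-TZVP//B3LYP-D3(BJ)/def2-SVP in the gas phase for the hydrogen member, 5.7 kcal/mol, is higher than that for the methyl member, 1.4 kcal/mol. The blind forecast of 1.5 kcal/mol for the gap by which the hydrogen member would lie below the other, both barriers taken in electronic energy above the separated molecules at ωB97M-V/def2-TZVP//B3LYP-D3(BJ)/def2-SVP in the gas phase, came out 5.8 kcal/mol too large.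

How far apart do the two members stand? Going from one member to the other, the barrier in electronic energy above the separated molecules at ωB97M-V/def2-TZVP//B3LYP-D3(BJ)/def2-SVP in the gas phase of the methyl member lies 4.3 kcal/mol below that of the hydrogen member. For the geometry's own method, the barrier in electronic energy above the separated molecules at B3LYP-D3(BJ)/def2-SVP in the gas phase for the methyl member, -2.1 kcal/mol, is lower than that for the hydrogen member, 3.0 kcal/mol.

What do the two transition states look like? The calculation has the formyl group s-trans to the reacting C4-C2 double bond at the transition state in each member. The changed group stands on C8, and the bond to look at is C8-C4. Its length comes in here: C8-C4 at the transition state of the methyl member, 2.58 Å, is longer than that bond at the transition state of the hydrogen member, 2.49 Å. By bond order is meant the Wiberg bond order in the IAO basis, at B3LYP-D3(BJ)/def2-SVP. On that measure, the share of its change in bond order that C8-C4 has made at the transition state of the methyl member, 12%, is smaller than that at the transition state of the hydrogen member, 19%.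

The other new bond is C5-C2, at the methylene end. Here C5-C2 at the transition state of the methyl member, 2.48 Å, is longer than that bond at the transition state of the hydrogen member, 2.39 Å. For its bond order, the share of its change in bond order that C5-C2 has made at the transition state of the hydrogen member, 28%, and that at the transition state of the methyl member, 25%, are about the same.

How do the two bonds stand within each member? In the methyl member, C5-C2 at the transition state of the methyl member, 2.48 Å, is shorter than C8-C4, 2.58 Å. In the hydrogen member, C5-C2 at the transition state of the hydrogen member, 2.39 Å, is shorter than C8-C4, 2.49 Å. Along the path as a whole, the transition state is early in both members.

Where does the step end? Each product is drawn with a five-membered ring. For the two ring closures, the reaction energy in electronic energy between the separate, relaxed molecules of the two sides at ωB97M-V/def2-TZVP//B3LYP-D3(BJ)/def2-SVP in the gas phase for the methyl member, -73.1 kcal/mol, is lower than that for the hydrogen member, -70.7 kcal/mol. At this level, the forecaster's guess that the methyl group would spend part of the driving force does not hold.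

Does the C8-C4 distance at the transition state go along with the barrier here?

In this pair the lower barrier in electronic energy above the separated molecules at ωB97M-V/def2-TZVP//B3LYP-D3(BJ)/def2-SVP in the gas phase goes with the longer C8-C4 distance at the transition state.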